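`c1ccc([C:2]#[N+:5][CH2-:1])cc1.C/[CH:6]=[CH:8]\OC(F)(F)F`

The two reactions share one partner, `c1ccc([C:2]#[N+:5][CH2-:1])cc1`: C1 is a methylene end with a formal negative charge, N5 carries the formal positive charge, and C2 bears a phenyl ring. The other partner is an alkene in which C6 carries a methyl group and C8 carries the group that varies. The trifluoromethoxy member runs as `c1ccc([C:2]#[N+:5][CH2-:1])cc1.C/[CH:6]=[CH:8]\OC(F)(F)F>>C[C@@H:6]1[CH2:1][N:5]=[C:2](c2ccccc2)[C@@H:8]1OC(F)(F)F`. The trifluoromethyl member has the same dipole partner and the same methyl group, and its alkene is `C/[CH:6]=[CH:8]\C(F)(F)F`. Two bonds form in each, C2-C8 and C1-C6. The product is a five-membered ring that holds one nitrogen. The one change therefore sits directly on an atom that gains a bond, and C8 is attached to oxygen in one member and to carbon in the other.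

The forecaster reasoned that the dipole would act as a nucleophile and that the barrier would depend on how well the alkene accepts electron density. It reasoned that the trifluoromethyl group would be a clean inductive acceptor with no lone pair; it thought that this group would pull down the empty orbital of the alkene and stabilise negative charge at C8. The forecaster argued that the oxygen of the trifluoromethoxy group would donate its lone pairs into the double bond, and that these pairs would repel negative charge at C8. The forecaster concluded that the trifluoromethyl member would have the lower barrier, and it guessed a size for the gap.

The level is ωB97M-V/def2-TZVP//B3LYP-D3(BJ)/def2-SVP in the gas phase, the energies are given in electronic energy and a barrier is counted from the separated molecules, unless something else is named. The blind forecast that the trifluoromethyl member would have the lower barrier holds: the barrier in electronic energy above the separated molecules at ωB97M-V/def2-TZVP//B3LYP-D3(BJ)/def2-SVP in the gas phase for the trifluoromethyl member, 3.2 kcal/mol, is lower than that for the trifluoromethoxy member, 7.7 kcal/mol. Concerning the size of the gap, the blind forecast of 4.0 kcal/mol for the gap by which the trifluoromethyl member would lie below the other, both barriers taken in electronic energy above the separated molecules at ωB97M-V/def2-TZVP//B3LYP-D3(BJ)/def2-SVP in the gas phase, came out 0.5 kcal/mol too small, which counts as a hit. In the calculation, the barrier in electronic energy above the separated molecules at ωB97M-V/def2-TZVP//B3LYP-D3(BJ)/def2-SVP in the gas phase of the trifluoromethoxy member lies 4.5 kcal/mol above that of the trifluoromethyl member.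

Attention now turns to the transition state of each member. Bond orders are Wiberg bond orders in the IAO basis, at B3LYP-D3(BJ)/def2-SVP. Along the path, the transition state is early in both members. The group on C8 directs the eye to C2-C8, the bond made at that carbon, and then to C1-C6 at the methyl-bearing end. Side by side, the two members are about the same in the mean share of their change in bond order that the two forming bonds have made, the share of its change in bond order that C2-C8 has made and the share of its change in bond order that C1-C6 has made, all at the transition state. Within the members, at the transition state of the trifluoromethoxy member, C1-C6 and C2-C8 are about equally far along, and at the transition state of the trifluoromethyl member, C1-C6 and C2-C8 are about equally far along. The synchronicity condenses how evenly the two bonds change, and the synchronicity at the transition state of the trifluoromethoxy member, 1.00, is larger than that at the transition state of the trifluoromethyl member, 0.89. The step ends at the ring product, and the reaction energy in electronic energy between the separate, relaxed molecules of the two sides at ωB97M-V/def2-TZVP//B3LYP-D3(BJ)/def2-SVP in the gas phase for the trifluoromethoxy member, -76.4 kcal/mol, is higher than that for the trifluoromethyl member, -77.9 kcal/mol. Finally, the barrier in electronic energy above the separated molecules at B3LYP-D3(BJ)/def2-SVP in the gas phase for the trifluoromethyl member, -1.5 kcal/mol, is lower than that for the trifluoromethoxy member, 4.0 kcal/mol.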